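Student: For `CO[C:4](=[S:3])[O:1][c:9]1ccc(C(=O)C(F)(F)F)cc1>>CO[C:4]([S:3][c:9]1ccc(C(=O)C(F)(F)F)cc1)=[O:1]`, which bonds have to change, and how far does the barrier of this step depend on the kind of calculation behind it?

Tutor: C9-S3 has to be made and C9-O1 has to be broken. The step drawn here, read from left to right, is a 1,3 shift of an aryl group from oxygen to sulfur in O-aryl thiono compounds. Start with the reactant, taking the reacting atoms in turn. C4 is a carbon with three neighbours: S3 through a double bond, O1 through a single bond, and the oxygen of a methoxy group through a single bond. S3 is a terminal atom, bonded to C4 alone. O1 is the bridge between C4 and the six-membered aromatic ring, and it is bonded to that ring at C9. The ring has two substituents, and O1 is one of them. The other stands at the para position to C9: a trifluoroacetyl group, which is a ketone carbonyl whose carbon is bonded to the ring on one side and to a trifluoromethyl group on the other. At C4 the drawing changes as well: O1-C4 rises to a double bond and C4-S3 drops to a single bond. What is new in the product is a sulfur bridge: S3 now bears both C4 and C9, and O1 is a terminal carbonyl oxygen on C4.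

On geometries from B3LYP-D3(BJ)/def2-SVP throughout: electronic energies in the gas phase, with barriers from the reactant at its lowest located minimum. This step's barrier reads 43.0 kcal/mol at M06-2X/def2-TZVP and 40.8 kcal/mol at ωB97M-V/def2-TZVP, a move by -2.2 kcal/mol. Computed alike, 253 steps of its class show a median move of -2.6 kcal/mol; the middle eight tenths reach from -2.8 kcal/mol to -2.4 kcal/mol: this step lies over the upper end of that span. Take what M06-2X/def2-TZVP gives for the barrier of a next step computed alike, add the class's median, and the result estimates the ωB97M-V/def2-TZVP barrier within an allowance of 0.2 kcal/mol: in the class itself that held for eight of ten or more of the steps. By themselves this step's two barriers differ by 2.2 kcal/mol; the median puts the sum at 40.4 kcal/mol, a distance of 0.4 kcal/mol: outside the allowance. The 253 steps counted include this step.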